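`CS[CH:6]=[C:5]=O.C1CO[CH:2]=[CH:9]C1`

A methylthio group sits on C6 of the ketene `CS[CH:6]=[C:5]=O`, the carbon joined by its double bond to C5, which carries the ketene's oxygen, and a ring oxygen sits on C2 of the cyclic alkene `[CH:9]1=[CH:2]OCCC1`, a dihydropyran, whose other alkene carbon, C9, carries a ring methylene group. With labels on the reacting atoms, the step as drawn is `CS[CH:6]=[C:5]=O.C1CO[CH:2]=[CH:9]C1>>CS[C@@H:6]1[C:5](=O)[C@H:9]2CCCO[C@@H:2]12`. As drawn, from left to right, this step is a [2+2] cycloaddition of a ketene with an alkene to a cyclobutanone. On the left stand two separate molecules, and on the right stands one, `CS[C@@H:6]1[C:5](=O)[C@H:9]2CCCO[C@H:2]21`, with two fused rings: a four-membered carbocycle and a six-membered ring that holds the oxygen atom of the dihydropyran. The two rings share the C9-C2 bond. Two bonds are new on the product side. C6-C2 forms between the carbon bearing sulfur and the carbon bearing the ring oxygen, and C5-C9 forms between the carbon of the ketene's carbonyl group and the methylene-bearing alkene carbon. C6-C5 drops to a single bond, and C9-C2 drops to a single bond, and neither of these two pairs of atoms comes apart. The reactants as drawn carry no stereocentre, whereas C6, C9 and C2 are each drawn with a defined configuration in the product. The class is one in which two molecules become one; a reaction energy here is the product side's energy less the reactant side's, taken between the separate, relaxed molecules of the two sides; energies, geometries and harmonic frequencies alike come from B3LYP-D3(BJ)/def2-SVP, gas phase. A correction of +3.5 kcal/mol leads from this step's reaction energy of -24.1 kcal/mol in electronic energy to -20.6 kcal/mol with zero-point energy. Zero-point energy is what vibrations hold even at absolute zero; one molecule made from two has more vibrations than the two had together. Across all classes, over 22,029 computed steps in which two molecules become one (none larger than 28 non-hydrogen atoms), the correction has a median of +4.5 kcal/mol, and four in five lie between +3.4 kcal/mol and +5.6 kcal/mol; for a step whose class is not counted, that gives: electronic reaction energy plus 4.5 kcal/mol, margin 1.1 kcal/mol. That margin comes from the classes counted, most of them cycloadditions, and holds less often outside them. In this one class 85 steps are counted: median correction +4.1 kcal/mol, four fifths of them between +3.5 kcal/mol and +5.0 kcal/mol; this step's own correction lies at the lower end of that range. The finer rule puts the reaction energy with zero-point energy of a further step of the class at its electronic reaction energy plus 4.1 kcal/mol, margin 0.9 kcal/mol, that range's farthest reach from its median; neither margin says how accurate a reaction energy is at this level: each measures the spread of the correction. For this step the coarser estimate is -19.6 kcal/mol, the computed value -20.6 kcal/mol: 1.0 kcal/mol away, inside the coarser rule's margin of 1.1 kcal/mol. The class's rule yields -24.1 kcal/mol plus 4.1 kcal/mol, that is -20.0 kcal/mol, and leaves 0.6 kcal/mol to the computed -20.6 kcal/mol: inside the class's margin of 0.9 kcal/mol; the nearer estimate is the class's.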